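`N#CCC[S:5]CCC#N.C1CC1[C:3](=[O:9])[O:4][OH:1]`

Note to self on one saddle point, read at several levels. Start with the drawing. The sulfur S5 carries two identical chains, each made of two methylene groups with a cyano group at the end. The other molecule has a three-membered carbon ring. That ring hangs on C3, which also bears O9 through a double bond and O4 through a single bond. O4 goes on to O1, and O1 carries H1.

The whole step as drawn: `N#CCC[S:5]CCC#N.C1CC1[C:3](=[O:9])[O:4][OH:1]>>N#CCC[S:5](CCC#N)=[O:1].C1CC1[C:3]([OH:9])=[O:4]`. Reading across, O1 ends up on S5 and H1 ends up on O9. S5-O1 forms and H1-O9 forms, while O1-H1 breaks and O1-O4 breaks. On the acid side, C3-O9 drops to a single bond and O4-C3 rises to a double bond.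

The step drawn here, read from left to right, is an oxidation of a sulfide or thiophene at sulfur by a peracid. The barrier is computed for the neutral sulfide and the neutral peracid in the gas phase, so it gives no rate, and this step alone does not show how a sulfide compares with its sulfoxide.

The saddle point and the minima on both sides were optimised at B3LYP-D3(BJ)/def2-SVP in gas phase. Every other level here is a single point on those structures. How high is the barrier at each level, and what reaction energy goes with it? How many kcal/mol separate each of those barriers from the one at the level of the geometry?

Convention for these notes: unless something else is named, barriers are counted from the separated molecules and given in electronic energy, in the gas phase, at B3LYP-D3(BJ)/def2-SVP. The calculation starts me off with a barrier of 6.0 kcal/mol at B3LYP-D3(BJ)/def2-SVP in the gas phase, in electronic energy, above the separated molecules. Across the step as a whole it finds a reaction energy of -29.4 kcal/mol at B3LYP-D3(BJ)/def2-SVP in the gas phase, in electronic energy, between the separate, relaxed molecules of the two sides.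

Two of the other levels share one basis set, and it differs from the basis set of the geometry. I take those two first, one functional after the other.

The first of them yields a barrier of 21.2 kcal/mol at M06-2X/def2-TZVP//B3LYP-D3(BJ)/def2-SVP in the gas phase, in electronic energy, above the separated molecules. For the two sides of the step, the calculation has a reaction energy of -40.9 kcal/mol at M06-2X/def2-TZVP//B3LYP-D3(BJ)/def2-SVP in the gas phase, in electronic energy, between the separate, relaxed molecules of the two sides. Set against B3LYP-D3(BJ)/def2-SVP, M06-2X/def2-TZVP//B3LYP-D3(BJ)/def2-SVP raises the barrier, counted from the separated molecules, by 15.2 kcal/mol; both barriers are in electronic energy in the gas phase.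

The second, on that shared basis set, comes out with a barrier of 17.9 kcal/mol at ωB97M-V/def2-TZVP//B3LYP-D3(BJ)/def2-SVP in the gas phase, in electronic energy, above the separated molecules. Its figure for the overall step is a reaction energy of -41.2 kcal/mol at ωB97M-V/def2-TZVP//B3LYP-D3(BJ)/def2-SVP in the gas phase, in electronic energy, between the separate, relaxed molecules of the two sides. Set against B3LYP-D3(BJ)/def2-SVP, ωB97M-V/def2-TZVP//B3LYP-D3(BJ)/def2-SVP raises the barrier, counted from the separated molecules, by 11.9 kcal/mol; both barriers are in electronic energy in the gas phase.

One level remains, and it has the basis set of the geometry with another functional. Here the saddle point stands at a barrier of 17.1 kcal/mol at ωB97X-D/def2-SVP//B3LYP-D3(BJ)/def2-SVP in the gas phase, in electronic energy, above the separated molecules. The two sides are separated by a reaction energy of -29.2 kcal/mol at ωB97X-D/def2-SVP//B3LYP-D3(BJ)/def2-SVP in the gas phase, in electronic energy, between the separate, relaxed molecules of the two sides. Set against B3LYP-D3(BJ)/def2-SVP, ωB97X-D/def2-SVP//B3LYP-D3(BJ)/def2-SVP raises the barrier, counted from the separated molecules, by 11.1 kcal/mol; both barriers are in electronic energy in the gas phase.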